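The question is what "the barrier" of the step `CCCC[S:5]C.COC(=O)[CH2:6][Br:3]>>CCCC[S@@+:5](C)[CH2:6]C(=O)OC.[Br-:3]` means, given that one saddle point can be quoted as several correct numbers.

S5 carries a methyl group and a straight chain of four carbons. C6 is a methylene carbon bonded to Br3 and to the carbonyl carbon of a methyl ester. On the product side, S5 holds three carbon groups and a positive formal charge, while Br3 stands alone as an anion. So S5-C6 forms and C6-Br3 breaks in the same step. The step drawn here, read from left to right, is a bimolecular alkylation of a sulfide by an alkyl halide to a sulfonium salt.

Three things are open. How high is the saddle point between the two sides? From which starting point is that height counted? And what number does each level of theory give on the same geometries?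

The answers need a common footing. The level is ωB97M-V/def2-TZVP//B3LYP-D3(BJ)/ma-def2-SVP (with p functions on hydrogen) in a conductor-like polarizable continuum model of acetonitrile and the energies are given in electronic energy, unless something else is named; a barrier is counted from the separated molecules; the geometries were optimised in that medium too. For this saddle point, the calculation finds a barrier in electronic energy above the separated molecules at ωB97M-V/def2-TZVP//B3LYP-D3(BJ)/ma-def2-SVP (with p functions on hydrogen) in a conductor-like polarizable continuum model of acetonitrile that comes to 14.1 kcal/mol.

The second starting point is the complex that the two molecules form, the minimum at the reactant end of the path. From it, the same saddle point carries a barrier in electronic energy above the complex of the two partners at ωB97M-V/def2-TZVP//B3LYP-D3(BJ)/ma-def2-SVP (with p functions on hydrogen) in a conductor-like polarizable continuum model of acetonitrile that comes to 18.5 kcal/mol. How far apart do the two zeros lie at the level of the optimised geometries? Counted from the complex of the two partners the barrier in electronic energy at B3LYP-D3(BJ)/ma-def2-SVP (with p functions on hydrogen) in a conductor-like polarizable continuum model of acetonitrile is 5.2 kcal/mol higher than counted from the separated molecules. The depth of the complex is no sharp number here: in a double-zeta basis close partners borrow each other's basis functions, and that lowers both the complex and the transition state by a few kcal/mol against the separated molecules.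

Now the level of theory, with the structures held fixed. What does each of the four levels give for this one saddle point? On the geometries optimised at B3LYP-D3(BJ)/ma-def2-SVP (with p functions on hydrogen), the saddle point's and those of the minima on both sides, the barrier in electronic energy above the separated molecules in a conductor-like polarizable continuum model of acetonitrile comes to 6.2 kcal/mol at B3LYP-D3(BJ)/ma-def2-SVP (with p functions on hydrogen), 6.5 kcal/mol at B3LYP-D3(BJ)/def2-TZVP, 15.1 kcal/mol at ωB97X-D/def2-TZVP and 14.1 kcal/mol at ωB97M-V/def2-TZVP.

There remains the question of where the step leads: to the pair `CCCC[S@@+](C)CC(=O)OC` and `[Br-]`. The step has a -7.7 kcal/mol reaction energy in electronic energy between the minima at the two ends of the path at B3LYP-D3(BJ)/ma-def2-SVP (with p functions on hydrogen) in a conductor-like polarizable continuum model of acetonitrile. It also has a -7.5 kcal/mol reaction energy in electronic energy between the minima at the two ends of the path at ωB97M-V/def2-TZVP//B3LYP-D3(BJ)/ma-def2-SVP (with p functions on hydrogen) in a conductor-like polarizable continuum model of acetonitrile.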